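A: On seeing `c1cc(N(n2cccc2)C[C:4]#[CH:5])ccn1.[N:6](=[N+:2]=[N-:3])c1ccc(OC)cc1>>c1cccn1N(c1ccncc1)C[c:4]1[n:3][n:2][n:6]([cH:5]1)-c1ccc(cc1)OC`, the forecaster thought the alkyne would be essentially unactivated. In kind, the step is a cycloaddition of an azide to a terminal alkyne that gives the 1,4-triazole. In the substrate, C5 bears the terminal hydrogen and C4 bears the methylene group. In the anisyl azide, N6 is the nitrogen on the ring, N2 the central nitrogen and N3 the terminal one.

B: Unactivated on what grounds?

A: The forecaster reasoned that the propargylic methylene separated the alkyne from the pyrrolyl and pyridyl amino unit. It expected those rings to exert only a weak inductive pull and to offer no conjugation.

B: And the methoxy group on the azide?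

A: The forecaster expected it to change little, since neither partner should be strongly polarised.

B: What would the barrier consist of, then?

A: The forecaster reasoned that the barrier would resemble that of simple azide and alkyne pairs. It would be mainly the cost of bending both partners out of their linear shapes.

B: Was anything added to that?

A: The forecaster argued that contacts between the anisyl ring and the other two rings would stabilise the partners before reaction. A weak contact from the alkyne hydrogen should help too. It expected much of this to be lost in the compact transition state, which would push the barrier up.

B: Where would the two forming bonds stand?

A: The forecaster expected C5-N6 to be the shorter one. It reasoned that C5 carried only hydrogen and could approach closely. It also reasoned, mistakenly, that N6 would become the most electrophilic azide nitrogen as the azide bent; in an azide the substituted nitrogen is the nucleophilic end, and the terminal nitrogen is the electrophilic one. The forecaster expected C4-N3 to be the longer one, since C4 carried the substituent.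

B: Now the calculation. What is its setting?

A: The scale is gas-phase electronic energy, from the complex of both partners. OrbMol v2 (a neural network potential) yielded both energies and geometries. The potential was built to copy ωB97M-V with def2-TZVPD. A small network taught on related steps at the potential's target DFT level corrected geometries and energies alike.

B: How high is the barrier?

A: The computation shows a 21.9 kcal/mol barrier. The blind forecast of 24.0 kcal/mol for the barrier lay 2.1 kcal/mol too high. Only one starting arrangement and conformer of the partners was followed.

B: And the step as a whole?

A: It comes out with a -69.1 kcal/mol reaction energy, between the path's two minima.

B: What about the bonds at the saddle point?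

A: Charges and Wiberg bond orders are those of GFN2-xTB. The two forming bonds show C5-N6 with a bond order of 0.25 at the saddle point and C4-N3 with a bond order of 0.26. Next to them the alkyne carbons have C5-C4 with a bond order of 2.58. The azide chain has N6-N2 with a bond order of 1.45 and N2-N3 with a bond order of 2.08.

B: And the finished ring?

A: It has C5-N6 measuring 1.35 Å at the end of the path and a C4-N3 distance of 1.36 Å at the path's product end.

B: Now the distances at the saddle point.

A: The optimised structure shows C5-N6 measuring 2.13 Å at the saddle point. The forecast of 2.08 Å for C5-N6 was 0.05 Å too short.

B: And the other forming bond?

A: Here the structure has C4-N3 of length 2.14 Å at the saddle point. The guess of 2.24 Å for C4-N3 proved 0.10 Å too long.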